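Two ester groups catch my eye on this substrate, `COC(=O)[C:8]1=[C:7](C(=O)OC)[CH2:6][C:2](=[O:4])[CH2:5]1`. Both are methyl esters, one on C7 and one on C8, and those two carbons are the alkene carbons of a five-membered ring. C7 and C8 carry no hydrogen. Next to them stand two methylene groups, C6 on C7 and C5 on C8. Both methylene carbons are bonded to C2, the ketone carbon, whose oxygen is O4. Going round the ring, the atoms run C2, C5, C8, C7, C6 and back to C2. C2 bears nothing beyond its oxygen and those two methylene carbons. Each ester carbon is bonded directly to an alkene carbon, which puts it two bonds away from the nearest methylene carbon and three bonds away from C2 by the shortest way round.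

The whole step as drawn is `COC(=O)[C:8]1=[C:7](C(=O)OC)[CH2:6][C:2](=[O:4])[CH2:5]1>>COC(=O)[C:8]([C:7](C(=O)OC)=[CH2:6])=[CH2:5].[C-:2]#[O+:4]`. As drawn, from left to right, this step is a cheletropic loss of carbon monoxide from a cyclic ketone to a diene.

Now I follow the bonds. Two bonds break, C6-C2 and C5-C2, and these are the two ring bonds at the ketone carbon. No bond forms between atoms that were apart. C2 and O4 leave as carbon monoxide, `[C-:2]#[O+:4]`, and C2-O4 rises to a triple bond as drawn in that small molecule. What stays behind is an open chain of four carbons, C5, C8, C7 and C6, which is the diene `[CH2:6]=[C:7]([C:8](=[CH2:5])C(=O)OC)C(=O)OC`. In it C6-C7 rises to a double bond and C8-C5 rises to a double bond, while C7-C8 drops to a single bond. C5 and C6 end as the two methylene ends of the diene, each still with its two hydrogens. No hydrogen moves. The ester groups stay on C7 and C8, and they now sit on the two inner carbons of the diene. Every atom of the ketone is found again in the two products: one ring opens and one molecule becomes two. What remains to ask is how far C6-C2 and C5-C2 have come at the saddle point on the way from the ketone to the products.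

How far a bond has come means the share that it has made of its change in Wiberg bond order between the path's two ends; energies are electronic, at B3LYP-D3(BJ)/def2-SVP, in the gas phase, counted from the minimum at the reactant end of the path. This step's barrier is 52.9 kcal/mol and its reaction energy +26.8 kcal/mol. At the saddle point C6-C2 measures 2.18 Å (bond order 0.37) and C5-C2 measures 2.11 Å (bond order 0.41). The 333 steps of its class, computed alike, have a median of 58% for how far the two breaking bonds have come at the saddle point, and eight of ten lie between 56% and 60%; here it is 60% on the mean: this step lies at the upper edge of that span, within a point of its end. Up to a reaction energy of +28.4 kcal/mol, their median, these steps make up the less uphill half, with saddle points at a median of 57%; the other half at 58%: within a point of each other: in this class the two halves do not part; this step is of the less uphill half. Beside two other classes computed alike, from the most downhill on, each with its median reaction energy and the median of how far the bonds have come at its saddle points: a 1,3-dipolar cycloaddition of a nitrile imine to an alkene, 273 steps: -56.0 kcal/mol, 23%; a loss of carbon dioxide from a beta-lactone ([2+2] cycloreversion to an alkene), 142 steps: -14.7 kcal/mol, 59%; this step's class, 333 steps: +28.4 kcal/mol, 58%. Within 2 points of the median of this step's class: there lie eight of ten or more of its steps, and so much a next step of the class has to allow for. B3LYP-D3(BJ)/def2-SVP puts this step's reaction energy too high: on the same geometries ωB97M-V/def2-TZVP gives +22.2 kcal/mol. At ωB97M-V/def2-TZVP the median reaction energy for this step's class would be about +24 kcal/mol in place of +28.4 kcal/mol.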